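Faced with `C([OH:7])C1C([C@H]2O[C@H]2C(=O)C=1/C=C/CCCC)=O.CC(C)[C:5](=O)[n+:6]1ccc(N2CCCC2)cc1.C(C)(C(=O)[O-:8])C>>C(/C=C/C1C([C@@H]2O[C@@H]2C(=O)C=1C[O:7][C:5](=O)C(C)C)=O)CCC.C(=O)(C(C)C)[OH:8].c1c(cc[n:6]c1)N1CCCC1`, the forecaster thought first of a tight ion pair. The isobutyrate should lie right against the cation. In kind, the step is an acyl transfer from an acyl pyridinium ion to an alcohol, with a carboxylate taking the proton. The forecaster had the drawings, the changing bonds, the method and the questions, but no number.

Reading the drawing, O7 is the hydroxyl oxygen of the substrate and carries H7. C5 is the carbonyl carbon of the isobutyryl group, bonded to the ring nitrogen N6 of the cation. O8 is the charged oxygen of the isobutyrate. At the carbonyl carbon, O7-C5 forms and C5-N6 breaks. At the proton, O7-H7 breaks and H7-O8 forms.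

The forecaster expected Coulomb attraction to stabilise the reactants strongly. The barrier should then reflect the work of reorganising the ion pair and bringing O7 up to C5. The isopropyl group should get in the way a little. The pyrrolidino group was thought to make the cation less electrophilic and its leaving group poorer. The forecaster judged the ring nitrogen a good leaving group all the same and expected strong help from the carboxylate. The electron-poor quinone epoxide frame should make the hydroxyl slightly more acidic but a weaker nucleophile. The forecaster weighed these points and guessed a figure for the barrier.

For the proton, the forecaster reasoned that an alcohol on its own should be a much weaker acid than a carboxylic acid. The forecaster expected O7 to become oxonium-like and much more acidic as it bonds to C5. The proton should then move readily to O8. The forecaster therefore expected H7 to sit closer to O8 than to O7 at the transition state, and still clearly shared between them.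

Now to the calculation. A neural network potential named OrbMol v2 supplied energies and coordinates. The potential was trained to match ωB97M-V/def2-TZVPD. A small network trained on similar steps at the potential's target DFT level corrected each electronic energy. Barriers are counted from the starting minimum, in gas-phase electronic energy; at the start of the path the molecules form one complex.

Overall this step has a -19.6 kcal/mol reaction energy between the minima at either end, the products staying together as one complex. To get there it must clear a barrier of 9.1 kcal/mol. The blind forecast of 9.0 kcal/mol for the barrier lies 0.1 kcal/mol under the calculated value. The barrier is counted from a single conformer and arrangement of the partners, and a lower one may exist.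

Next, the carbonyl carbon. The reactant has C5-N6 at 1.47 Å at the path's start. The same bond shows a C5-N6 separation of 1.52 Å at the saddle, next to an O7-C5 distance of 2.08 Å at the saddle point. The ester link in the product shows O7-C5 at 1.36 Å at the end of the path.

Bond orders are Wiberg's, by GFN2-xTB. Around C5 the saddle point has an O7-C5 bond order of 0.24 at the transition state beside a C5-N6 bond order of 0.84. Around H7 it has an O7-H7 bond order of 0.41 beside an H7-O8 bond order of 0.42.

Last, the proton's distances. On the alcohol side, the reactant has an O7-H7 separation of 1.00 Å at the path's reactant end. The same bond shows O7-H7 measuring 1.19 Å at the saddle. The forecast of 1.32 Å for O7-H7 is 0.13 Å longer than the calculated value. On the carboxylate side, the acid formed has H7-O8 of length 0.98 Å at the path's product end. The same bond shows H7-O8 of length 1.22 Å at the transition state. The forecast of 1.12 Å for H7-O8 is 0.10 Å shorter than the calculated value. Zero-point energy is missing from the electronic energies, and a hydrogen moves in this step. At the end of this path the pyridine has left the carbon; a shallow tetrahedral adduct on the way is not ruled out at the reference level.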